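What exactly changes between these structures, and what can I carry over to a further step of this sort?

Start with the groups on the reacting atoms, as they stand in the drawing: `CCC(=O)[CH2:3][c:7]1[n:1][o:5][c:6](=O)[o:8]1>>CCC(=O)[CH2:3][N:1]=[C:7]=[O:8].O=[C:6]=[O:5]`. The step drawn here, read from left to right, is a loss of carbon dioxide from a dioxazolone to an isocyanate (the Lossen type).

The left side is one molecule, and it holds a five-membered ring. Going round that ring, C7 is bonded to N1, N1 to O5, O5 to C6, C6 to O8, and O8 back to C7. Outside the ring, C7 carries the methylene carbon C3, and C3 is bonded to a ketone carbonyl carbon that bears an ethyl group. C6 carries a carbonyl oxygen outside the ring, and N1 carries no substituent.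

The right side is two molecules. One is the isocyanate, a ketone whose methylene carbon C3 now carries the chain of N1, C7 and O8. The other is carbon dioxide, built from C6, O5 and the carbonyl oxygen of C6.

Now take the bonds. C3-N1 forms, and C3-C7 breaks: C3 passes from C7 to N1. N1-O5 breaks, and C6-O8 breaks. C7-O8 rises to a double bond, and O5-C6 rises to a double bond.

All energies are electronic energies in the gas phase; only the level of the energy changes: the geometries are those of B3LYP-D3(BJ)/def2-SVP; by reaction energy is meant the difference between the separate, relaxed molecules of the two sides. This step's reaction energy reads -40.1 kcal/mol at M06-2X/def2-TZVP and -38.4 kcal/mol at ωB97M-V/def2-TZVP, a shift of +1.7 kcal/mol. For this class (256 counted steps), shifts run from +1.4 kcal/mol to +1.9 kcal/mol in eight cases of ten, with a median of +1.6 kcal/mol; among those counted, this step lies inside that span. On a further step of the class, the estimate of the reaction energy at ωB97M-V/def2-TZVP is the value at M06-2X/def2-TZVP plus 1.6 kcal/mol, usually to within 0.3 kcal/mol, that span's farthest reach from its median; what the margin covers is the shift's spread among the counted steps, not the error of either level. On this step: -40.1 kcal/mol plus 1.6 kcal/mol gives -38.5 kcal/mol; at ωB97M-V/def2-TZVP the calculation gives -38.4 kcal/mol, a gap of 0.1 kcal/mol, inside the margin.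

How often such an estimate holds was counted on some computed cases of the class; for further cases it may hold less often.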